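Exam question: in the step `COC(=O)[C:2]#[N+:4][S-:7].C[C:8]#[C:6]C>>COC(=O)[c:2]1[n:4][s:7][c:6](C)[c:8]1C`, what is each molecule, and which bonds are new and which are gone between the two sides?

As drawn, from left to right, this step is a 1,3-dipolar cycloaddition of a nitrile sulfide to an alkyne.

C2-C8 and S7-C6 are the two bonds that have to be made, and the triple bonds drawn between C2 and N4 and between C8 and C6 are the ones that have to go. One reactant, `COC(=O)[C:2]#[N+:4][S-:7]`, is a methyl ester whose carbonyl carbon is joined to C2. C2 is the carbon of the nitrile sulfide unit and is bound by the triple bond to N4, which carries a positive formal charge. N4 is in turn bound to S7, which carries a negative formal charge. The other reactant, `C[C:8]#[C:6]C`, is an alkyne whose two triple-bonded carbons, C8 and C6, each bear one methyl group. The product, `COC(=O)[c:2]1[n:4][s:7][c:6](C)[c:8]1C`, is a neutral isothiazole with a five-membered ring. Its ring runs from C2 through N4, S7 and C6 to C8 and back to C2. The new bond C2-C8 joins the ester-bearing carbon to one methyl-bearing carbon, and the new bond S7-C6 joins sulfur to the other. The formal charges drawn on N4 and S7 are gone on the product side.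

One set of geometries, optimised at B3LYP-D3(BJ)/def2-SVP, serves both levels; all energies are electronic energies in the gas phase; a reaction energy is the difference between the separate, relaxed molecules of the two sides. From B3LYP-D3(BJ)/def2-SVP to ωB97M-V/def2-TZVP this step's reaction energy goes from -82.5 kcal/mol to -91.0 kcal/mol: a shift of -8.5 kcal/mol. In this class, with 396 steps counted, the median shift is -6.5 kcal/mol and eight of ten fall between -8.3 kcal/mol and -4.7 kcal/mol; this step, one of those counted, lies under that span. With a further step of this class in hand, the estimate of the reaction energy at ωB97M-V/def2-TZVP is the value at B3LYP-D3(BJ)/def2-SVP less 6.5 kcal/mol, allowing 1.8 kcal/mol, that span's farthest reach from its median; it is the shift's spread that the margin measures: how near either level comes to the true value is another matter. On this step: -82.5 kcal/mol less 6.5 kcal/mol gives -89.0 kcal/mol; at ωB97M-V/def2-TZVP the calculation gives -91.0 kcal/mol; the difference, 2.0 kcal/mol, is outside the margin.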